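The question is how high the barrier of `CC[C:6](C(=O)OC)=[N+:7]=[N-:2].CO[C:8]#[CH:9]>>CC[C@:6]1(C(=O)OC)[N:7]=[N:2][CH:9]=[C:8]1OC` stands, and from what it is counted. In `CC[C:6](C(=O)OC)=[N+:7]=[N-:2]` the diazo carbon C6 carries an ethyl group and an ester group, and N7 links it to the terminal N2. In `CO[C:8]#[CH:9]` C8 carries a methoxy group and C9 carries a hydrogen. As drawn, from left to right, this step is a 1,3-dipolar cycloaddition of a diazo compound to an alkyne. C6-C8 and N2-C9 form, C6-N7 drops to a single bond, and C8-C9 drops from a triple to a double bond. The product `CC[C@:6]1(C(=O)OC)[N:7]=[N:2][CH:9]=[C:8]1OC` is a five-membered ring in which C6 keeps the ethyl and ester groups and C8 keeps the methoxy group.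

The forecaster reasoned that the ester on C6 would pull electron density from the diazo unit and lower its empty frontier orbital. It reasoned that the methoxy group would donate into the alkyne and raise its filled frontier orbital. The forecaster thought that bending at the triple bond would cost energy and that the dipole would have to lose its delocalization, so it expected no very low barrier. The forecaster argued that two strong new bonds would replace one bond of the alkyne and the weaker delocalized bonding of the diazo group. It expected a negative reaction energy. It thought that the quaternary carbon C6 in the product would take back some of the gain.

The first energy needs a convention. Unless something else is named, an energy here is an electronic energy at ωB97M-V/def2-TZVP on geometries from B3LYP-D3(BJ)/def2-SVP in the gas phase and a barrier is counted from the separated molecules. For the height of the saddle point the calculation gives a barrier of 16.2 kcal/mol at ωB97M-V/def2-TZVP//B3LYP-D3(BJ)/def2-SVP in the gas phase, in electronic energy, above the separated molecules. The blind forecast of 19.0 kcal/mol for the barrier in electronic energy above the separated molecules at ωB97M-V/def2-TZVP//B3LYP-D3(BJ)/def2-SVP in the gas phase lies 2.8 kcal/mol over the calculated value.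

The same saddle point has a second height. Here the climb comes out as a barrier of 22.3 kcal/mol at ωB97M-V/def2-TZVP//B3LYP-D3(BJ)/def2-SVP in the gas phase, in electronic energy, above the complex of the two partners. Counted from the complex of the two partners the barrier in electronic energy at B3LYP-D3(BJ)/def2-SVP in the gas phase is 8.5 kcal/mol higher than counted from the separated molecules. One caution: in a basis of this size each partner borrows the other's basis functions once the two are close, which lowers the complex and the transition state by a few kcal/mol against the separated molecules (basis-set superposition).

The next variable is the level of theory, with the geometries held as they are. Side by side, the barrier in electronic energy above the separated molecules in the gas phase, always with the saddle point and the minima on both sides as optimised at B3LYP-D3(BJ)/def2-SVP, comes to 12.8 kcal/mol at B3LYP-D3(BJ)/def2-SVP, 12.2 kcal/mol at PBE0-D3(BJ)/def2-SVP, 19.7 kcal/mol at ωB97X-D/def2-TZVP and 16.2 kcal/mol at ωB97M-V/def2-TZVP. Two comparisons can be drawn from these values. In the first, with B3LYP-D3(BJ)/def2-SVP as the reference, PBE0-D3(BJ)/def2-SVP//B3LYP-D3(BJ)/def2-SVP moves the barrier, counted from the separated molecules, by no more than 0.6 kcal/mol, in electronic energy in the gas phase: the two values count as about the same. In the second, with B3LYP-D3(BJ)/def2-SVP as the reference, ωB97X-D/def2-TZVP//B3LYP-D3(BJ)/def2-SVP gives a barrier, counted from the separated molecules, that is 6.9 kcal/mol higher, in electronic energy in the gas phase.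

Solvent comes last. Two continuum models of one solvent stand at the head of the list: the barrier, counted from the separated molecules, rises by 1.1 kcal/mol on the way from the gas phase into a conductor-like polarizable continuum model of toluene, at B3LYP-D3(BJ)/def2-SVP, in electronic energy. Beside it, the barrier, counted from the separated molecules, moves by 0.5 kcal/mol on the way from the gas phase into the SMD (solvation model based on density) continuum model of toluene, at B3LYP-D3(BJ)/def2-SVP, in electronic energy: the two values count as about the same. In the third entry, the barrier, counted from the separated molecules, rises by 1.9 kcal/mol on the way from the gas phase into a conductor-like polarizable continuum model of acetonitrile, at B3LYP-D3(BJ)/def2-SVP, in electronic energy.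

What remains is where the step leads. The step ends with a reaction energy of -46.8 kcal/mol at B3LYP-D3(BJ)/def2-SVP in the gas phase, in electronic energy, between the minima at the two ends of the path. It also carries a reaction energy of -51.9 kcal/mol at ωB97M-V/def2-TZVP//B3LYP-D3(BJ)/def2-SVP in the gas phase, in electronic energy, between the minima at the two ends of the path. The calculation adds a reaction energy of -59.1 kcal/mol at ωB97M-V/def2-TZVP//B3LYP-D3(BJ)/def2-SVP in the gas phase, in electronic energy, between the separate, relaxed molecules of the two sides. The blind forecast of -45.0 kcal/mol for the reaction energy in electronic energy between the separate, relaxed molecules of the two sides at ωB97M-V/def2-TZVP//B3LYP-D3(BJ)/def2-SVP in the gas phase lies 14.1 kcal/mol over the calculated value.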